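Notes on `C/[CH:1]=[CH:2]/[CH2:4][SiH2:7]Cc1ccccc1>>C[C@@H:1]([CH:2]=[CH2:4])[SiH2:7]Cc1ccccc1`. Reading the drawing first: Si7 carries two hydrogens and a benzyl group, a methylene carbon joined to a phenyl ring, and its fourth bond goes to C4. C4 is a methylene carbon whose other neighbour is C2. C2 bears one hydrogen and is joined by a double bond to C1, and C1 bears one hydrogen and a methyl group. That methyl group and C4 lie trans across the double bond. The reactant is a crotylsilane, with silicon on the methylene end of the three-carbon chain C4, C2, C1. The product is an isomer of it. Silicon moves to the other end of that chain: the Si7-C4 bond breaks and the Si7-C1 bond forms. In the same step, C1-C2 drops to a single bond and C4-C2 rises to a double bond. New in the product: C1 is a stereocentre bearing Si7, the methyl group, one hydrogen and C2, and C4 is a terminal methylene carbon in a vinyl group.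

The numbers of 41 reactions of our own computing, each, as drawn, a 1,3-silyl shift of an allylsilane, stand together on a card (a summary in numbers, counted over reactions of one class) of this reaction's class; all of them start from an (E)-crotylsilane with two hydrogens and one further group on silicon, an allylsilane with an (E) group at position 3 and three hydrogens, or two methyl groups and one hydrogen on silicon, or an allylsilane with a (Z) group at position 3 and three hydrogens on silicon. All energies here are electronic, at ωB97M-V/def2-TZVP//B3LYP-D3(BJ)/def2-SVP in the gas phase, and a barrier is measured from the minimum at the reactant end of the path. With 48.6 kcal/mol as their median, eight of ten of the card's barriers fall between 42.7 kcal/mol and 51.5 kcal/mol. As an estimate for a member left out, the median of the others has a mean absolute error of 2.6 kcal/mol; for 54% of the members it lies within two kcal/mol. Without this reaction in the count the card's median, its estimate, is 48.5 kcal/mol. For this reaction the calculation gives a barrier of 49.9 kcal/mol. That lies inside the span of the card's middle eight tenths. The estimate is 1.4 kcal/mol too low; this miss is smaller than the card's mean error, 2.6 kcal/mol. At the saddle point, the card has Si7-C1 between 2.31 Å and 2.41 Å in eight of ten reactions and estimates 2.35 Å; calculated: 2.33 Å; the card has Si7-C4 between 2.32 Å and 2.46 Å in eight of ten reactions and estimates 2.35 Å; calculated: 2.34 Å.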